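Start with what sits around the reacting atoms in `CC(C)(C1CC1)[C:8]#[CH:1].C1CO[BH:9]O1>>CC(C)(C1CC1)/[CH:8]=[CH:1]/[B:9]1OCCO1`. C1 is the end of the triple bond and carries one hydrogen. C8, the other alkyne carbon, is bonded to a carbon that holds two methyl groups and a cyclopropyl ring, and that carbon has no hydrogen of its own. B9 carries H9 and two oxygens. The reagent's ring has five members: boron, two oxygens and two methylene carbons. Reading the drawing from left to right, C1-B9 and C8-H9 are new bonds, and B9-H9 is lost. Boron ends up on C1, the carbon with the hydrogen, and H9 ends up on C8, next to the carbon with the methyl groups. As drawn, from left to right, this step is a hydroboration of an alkyne by a free monomeric borane, boron and hydrogen adding to one side over four centres.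

A chemist planning around this step asks a few plain things. How high is the climb from the two separate molecules to the saddle point? How much does that figure move when the same structures are re-scored with other methods? How far does it move with a solvent around the molecules? And where does the step land?

What follows is electronic energy at ωB97M-V/def2-TZVP on geometries from B3LYP-D3(BJ)/def2-SVP in the gas phase, with each barrier counted from the separated molecules, wherever nothing else is named. For the climb to the saddle point, the calculation arrives at a barrier that comes to 31.5 kcal/mol in electronic energy above the separated molecules at ωB97M-V/def2-TZVP//B3LYP-D3(BJ)/def2-SVP in the gas phase.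

Now the second question. The structures stay fixed and only the method of scoring the energy changes. Laid out in a row, keeping the structures of the saddle point and of the minima on both sides as B3LYP-D3(BJ)/def2-SVP gave them, the barrier in electronic energy above the separated molecules in the gas phase is 29.5 kcal/mol at B3LYP-D3(BJ)/def2-SVP, 37.9 kcal/mol at B3LYP/6-31G(d), 32.0 kcal/mol at M06-2X/6-311+G(d,p), 31.8 kcal/mol at ωB97X-D/def2-TZVP and 31.5 kcal/mol at ωB97M-V/def2-TZVP. Each figure can also be read against the method that produced the geometries. Set against B3LYP-D3(BJ)/def2-SVP, B3LYP/6-31G(d)//B3LYP-D3(BJ)/def2-SVP raises the barrier, counted from the separated molecules, by 8.4 kcal/mol; both barriers are in electronic energy in the gas phase. For the second comparison, set against B3LYP-D3(BJ)/def2-SVP, M06-2X/6-311+G(d,p)//B3LYP-D3(BJ)/def2-SVP raises the barrier, counted from the separated molecules, by 2.5 kcal/mol; both barriers are in electronic energy in the gas phase. And for the third, set against B3LYP-D3(BJ)/def2-SVP, ωB97X-D/def2-TZVP//B3LYP-D3(BJ)/def2-SVP raises the barrier, counted from the separated molecules, by 2.3 kcal/mol; both barriers are in electronic energy in the gas phase.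

Then comes the solvent around the molecules. For one solvent, at B3LYP-D3(BJ)/def2-SVP, in electronic energy, a conductor-like polarizable continuum model of acetonitrile in place of the gas phase moves the barrier, counted from the separated molecules, by 0.7 kcal/mol: the two values count as about the same. Staying with that solvent, at B3LYP-D3(BJ)/def2-SVP, in electronic energy, the SMD (solvation model based on density) continuum model of acetonitrile in place of the gas phase moves the barrier, counted from the separated molecules, by 0.3 kcal/mol: the two values count as about the same. A different solvent comes next, and at B3LYP-D3(BJ)/def2-SVP, in electronic energy, a conductor-like polarizable continuum model of toluene in place of the gas phase moves the barrier, counted from the separated molecules, by 0.4 kcal/mol: the two values count as about the same. Staying with this one, at B3LYP-D3(BJ)/def2-SVP, in electronic energy, the SMD (solvation model based on density) continuum model of toluene in place of the gas phase moves the barrier, counted from the separated molecules, by 0.2 kcal/mol: the two values count as about the same.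

Where does the step lead? Its product is `CC(C)(/[CH:8]=[CH:1]/[B:9]1OCCO1)C1CC1`, with boron on C1 and the former H9 on C8. The path ends with a reaction energy that comes to -45.0 kcal/mol in electronic energy between the minima at the two ends of the path at B3LYP-D3(BJ)/def2-SVP in the gas phase. The step has a reaction energy that comes to -43.1 kcal/mol in electronic energy between the minima at the two ends of the path at ωB97M-V/def2-TZVP//B3LYP-D3(BJ)/def2-SVP in the gas phase.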